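Start with what the drawing shows: `CO/[CH:8]=[CH:4]/[CH:6]=[CH2:7].O=C[C:2](Cl)=[CH2:9]>>CO[C@@H:8]1[CH:4]=[CH:6][CH2:7][C@@:2](Cl)(C=O)[CH2:9]1`. What sits on the reacting atoms? C8 carries a methoxy group, and C7 is a methylene end of the four-carbon chain. On the other molecule, C2 carries a chlorine and a formyl group, while C9 is a methylene end. As drawn, from left to right, this step is a Diels-Alder reaction. Which bonds have to change? C7-C2 and C8-C9 form, and C6-C4 rises to a double bond. C7-C6, C4-C8 and C2-C9 each drop to a single bond, so the drawn product has a six-membered ring.

What could anyone say before a calculation? The forecaster reasoned that the methoxy group should raise the diene's occupied orbital. It reasoned that the formyl group and the chlorine should lower the empty orbital of the other molecule. The forecaster concluded that this pairing should speed the addition. The forecaster argued that the diene would have to rotate first and that this would cost something. For the reaction energy, the forecaster reasoned that two sigma bonds replacing two pi bonds should leave the product strongly stabilised. It expected the quaternary carbon C2 and the lost enol ether conjugation to give a part of that back.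

Are these expectations worth anything? A number has meaning once its terms are fixed. What follows is electronic energy at ωB97M-V/def2-TZVP on geometries from B3LYP-D3(BJ)/def2-SVP in the gas phase, with each barrier counted from the separated molecules, wherever nothing else is named.

How high, then, is the saddle point? The calculation arrives at an 18.3 kcal/mol barrier at ωB97M-V/def2-TZVP//B3LYP-D3(BJ)/def2-SVP in the gas phase, in electronic energy, above the separated molecules. The blind forecast of 12.5 kcal/mol for the barrier in electronic energy above the separated molecules at ωB97M-V/def2-TZVP//B3LYP-D3(BJ)/def2-SVP in the gas phase lies 5.8 kcal/mol under the calculated value.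

Does that value depend on the method chosen? With the saddle point and the minima on both sides kept as optimised at B3LYP-D3(BJ)/def2-SVP, the barrier in electronic energy above the separated molecules in the gas phase comes to 12.1 kcal/mol at B3LYP-D3(BJ)/def2-SVP, 11.5 kcal/mol at B3LYP-D3(BJ)/6-31G(d), 14.0 kcal/mol at M06-2X/6-31G(d), 12.4 kcal/mol at PBE0-D3(BJ)/def2-TZVP and 18.3 kcal/mol at ωB97M-V/def2-TZVP. Each of the other levels can then be set against the level that supplied the geometries. In the first comparison, in electronic energy in the gas phase, the change from B3LYP-D3(BJ)/def2-SVP to B3LYP-D3(BJ)/6-31G(d)//B3LYP-D3(BJ)/def2-SVP moves the barrier, counted from the separated molecules, by 0.6 kcal/mol: the two values count as about the same. In the second, in electronic energy in the gas phase, the change from B3LYP-D3(BJ)/def2-SVP to M06-2X/6-31G(d)//B3LYP-D3(BJ)/def2-SVP raises the barrier, counted from the separated molecules, by 1.9 kcal/mol. In the third, in electronic energy in the gas phase, the change from B3LYP-D3(BJ)/def2-SVP to PBE0-D3(BJ)/def2-TZVP//B3LYP-D3(BJ)/def2-SVP moves the barrier, counted from the separated molecules, by 0.3 kcal/mol: the two values count as about the same.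

Where does the step lead? The path ends with a -36.8 kcal/mol reaction energy at ωB97M-V/def2-TZVP//B3LYP-D3(BJ)/def2-SVP in the gas phase, in electronic energy, between the minima at the two ends of the path. A second level reports a -32.7 kcal/mol reaction energy at B3LYP-D3(BJ)/def2-SVP in the gas phase, in electronic energy, between the minima at the two ends of the path. A third figure is a -43.2 kcal/mol reaction energy at ωB97M-V/def2-TZVP//B3LYP-D3(BJ)/def2-SVP in the gas phase, in electronic energy, between the separate, relaxed molecules of the two sides. The blind forecast of -36.0 kcal/mol for the reaction energy in electronic energy between the separate, relaxed molecules of the two sides at ωB97M-V/def2-TZVP//B3LYP-D3(BJ)/def2-SVP in the gas phase lies 7.2 kcal/mol over the calculated value.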